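`C=C/[CH:1]=[CH:8]\[CH:3]=[CH:9]/[CH2:4]C1CCC1>>C=C[CH2:1]/[CH:8]=[CH:3]\[CH:9]=[CH:4]\C1CCC1`

`C=C/[CH:1]=[CH:8]\[CH:3]=[CH:9]/[CH2:4]c1cccc(C#N)c1>>C=C[CH2:1]/[CH:8]=[CH:3]\[CH:9]=[CH:4]\c1cccc(C#N)c1`

As drawn, from left to right, either reaction is a [1,5]-sigmatropic hydrogen shift.

The single change between the two structures is the group on C4: the cyclobutyl member carries a cyclobutyl group there, and the 3-cyanophenyl member carries a 3-cyanophenyl group. The cyclobutyl group is a saturated ring of four carbons, joined through one ring carbon. The 3-cyanophenyl group is a benzene ring of six carbons, with a cyano group meta to the point of attachment.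

The rest of each reactant is the same open chain of seven carbons: a vinyl group, then C1, C8, C3, C9 and C4. The chain holds three double bonds in a row, alternating with single bonds: the vinyl double bond, C1-C8 and C3-C9. C4 is a saturated carbon bearing H4, a second hydrogen and the changed group.

In both reactions the H4-C4 bond breaks and the H4-C1 bond forms. C8-C1 drops to a single bond, and so does C9-C3. C3-C8 rises to a double bond, and so does C4-C9. The changed group sits directly on C4, the atom whose bond to H4 breaks.

Each product is again an open chain. C1 is now a saturated carbon standing between the vinyl group and a diene that runs through C8, C3, C9 and C4. The cyclobutyl group or the 3-cyanophenyl group stands on C4, at the end of that diene.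

Both members' barriers are counted from the reactant at its lowest located minimum; a gap is called only where it is larger than 1.0 kcal/mol; the numbers compared are electronic energies in the gas phase; the energies at both levels rest on the geometries optimised at B3LYP-D3(BJ)/def2-SVP.

At M06-2X/def2-TZVP the barrier is 42.5 kcal/mol for the cyclobutyl member and 39.4 kcal/mol for the 3-cyanophenyl member, a gap of 3.1 kcal/mol with the 3-cyanophenyl member as the lower.

At ωB97M-V/def2-TZVP one finds a barrier of 41.9 kcal/mol for the cyclobutyl member and of 39.1 kcal/mol for the 3-cyanophenyl member; the 3-cyanophenyl member's is the lower by 2.8 kcal/mol.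

The change from M06-2X/def2-TZVP to ωB97M-V/def2-TZVP moves the cyclobutyl member's barrier by -0.6 kcal/mol and the 3-cyanophenyl member's by -0.3 kcal/mol: the gap (the 3-cyanophenyl member's barrier less the cyclobutyl member's) goes from -3.1 kcal/mol to -2.8 kcal/mol and so moves by 0.3 kcal/mol.

Across 243 counted pairs of 139 reactions in this class, a single barrier moves by a median of 0.2 kcal/mol, the gap of a pair by a median of 0.2 kcal/mol, signs left aside; eight of ten gaps stay within 0.5 kcal/mol; of the 111 pairs whose gap is called at M06-2X/def2-TZVP, the order at ωB97M-V/def2-TZVP is the same in 102, the reverse in none and too close to call in 9; the class's count takes in this pair too.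

Where a further pair of the class comes in, the gap at ωB97M-V/def2-TZVP is estimated as the gap at M06-2X/def2-TZVP, plus or minus 0.5 kcal/mol in eight cases of ten; a barrier's own median move, 0.2 kcal/mol, does not exceed a gap's 0.2 kcal/mol; none of these numbers says how accurate either level is.

This pair's own move of the gap, 0.3 kcal/mol, lies within the 0.5 kcal/mol that covers eight cases of ten; and the order stands: the lower barrier is the 3-cyanophenyl member's at M06-2X/def2-TZVP and at ωB97M-V/def2-TZVP.

How often such an estimate holds was counted on some computed cases of the class; for further cases it may hold less often.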